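In the drawn reaction `CC(C)[C:6]1=[CH:9][C@H:4]([SiH3:7])[CH:8]=[CH:5]1>>CC(C)[C:6]1=[CH:5][C@@H:8]([SiH3:7])[CH:4]=[CH:9]1`, Si7-C8 forms and Si7-C4 breaks. The silyl group stands on C4 at the left and on C8 at the right, and these two carbons are neighbours in the five-membered ring. The double bonds of the ring have to shift as well: C4-C9 rises to a double bond, C5-C6 rises to a double bond, C8-C5 drops to a single bond and C6-C9 drops to a single bond. The isopropyl group stays on C6 throughout. As drawn, from left to right, this step is a [1,5]-sigmatropic shift of a silyl group around a cyclopentadiene ring.

Three things are open. How high does the saddle point between these two structures stand? Does that height remain one figure when the kind of energy changes? From which point is it counted?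

A convention comes first: barriers are counted from the reactant at its lowest located minimum; unless something else is named they are given in electronic energy, in the gas phase, at ωB97M-V/def2-TZVP//B3LYP-D3(BJ)/def2-SVP. On that footing, the climb to the saddle point comes out as a barrier of 13.6 kcal/mol in electronic energy above the reactant at its lowest located minimum at ωB97M-V/def2-TZVP//B3LYP-D3(BJ)/def2-SVP in the gas phase. This is the bare electronic energy, and the other kinds start from it.

Zero-point energy is the energy of vibration that a molecule retains in its lowest vibrational state. With this term included, the step carries a barrier of 13.3 kcal/mol in electronic energy with zero-point energy above the reactant at its lowest located minimum at ωB97M-V/def2-TZVP//B3LYP-D3(BJ)/def2-SVP in the gas phase. Going from electronic energy to electronic energy with zero-point energy at B3LYP-D3(BJ)/def2-SVP in the gas phase moves the barrier, counted from the reactant at its lowest located minimum, by 0.3 kcal/mol, which counts as about the same. Enthalpy is the next kind, and the calculation places the step at a barrier of 12.9 kcal/mol in enthalpy above the reactant at its lowest located minimum at ωB97M-V/def2-TZVP//B3LYP-D3(BJ)/def2-SVP in the gas phase. Going from electronic energy to enthalpy at B3LYP-D3(BJ)/def2-SVP in the gas phase moves the barrier, counted from the reactant at its lowest located minimum, by 0.7 kcal/mol, which counts as about the same. Free energy comes next, at the start with every mode treated harmonically: the saddle point then stands at a barrier of 13.4 kcal/mol in free energy (harmonic, 1 atm) above the reactant at its lowest located minimum at ωB97M-V/def2-TZVP//B3LYP-D3(BJ)/def2-SVP in the gas phase. The low modes are the next thing to vary, and their treatment after Grimme yields a barrier of 13.6 kcal/mol in free energy (low modes after Grimme, 1 atm) above the reactant at its lowest located minimum at ωB97M-V/def2-TZVP//B3LYP-D3(BJ)/def2-SVP in the gas phase. The standard state is the final variable here. Moving it under the harmonic treatment yields a barrier of 13.4 kcal/mol in free energy (harmonic, 1 M) above the reactant at its lowest located minimum at ωB97M-V/def2-TZVP//B3LYP-D3(BJ)/def2-SVP in the gas phase. Under the Grimme treatment, the same move yields a barrier of 13.6 kcal/mol in free energy (low modes after Grimme, 1 M) above the reactant at its lowest located minimum at ωB97M-V/def2-TZVP//B3LYP-D3(BJ)/def2-SVP in the gas phase.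

Each of these counts shares one zero, the reactant at its lowest located minimum. The path also has a starting point of its own, the minimum at its reactant end. Back in electronic energy and counted from there, the step comes to a barrier of 13.5 kcal/mol in electronic energy above the minimum at the reactant end of the path at ωB97M-V/def2-TZVP//B3LYP-D3(BJ)/def2-SVP in the gas phase.

Where does the step lead? The calculation finds a -0.2 kcal/mol reaction energy in electronic energy between the minima at the two ends of the path at B3LYP-D3(BJ)/def2-SVP in the gas phase. The path ends with a -0.2 kcal/mol reaction energy in electronic energy between the minima at the two ends of the path at ωB97M-V/def2-TZVP//B3LYP-D3(BJ)/def2-SVP in the gas phase.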